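`c1cc(-c2ccoc2)[n:8][c:7]([N:3]=[N+:9]=[N-:6])c1>>c1cc(-c2ccoc2)[n:8]2[n:6][n:9][n:3][c:7]2c1`

`CC(=O)N(C)c1ccc[c:7]([N:3]=[N+:9]=[N-:6])[n:8]1>>CC(=O)N(C)c1ccc[c:7]2[n:3][n:9][n:6][n:8]12`

Taken from left to right as drawn, each of the two reactions is an azide-tetrazole ring closure.

The reacting part is the same in the 3-furyl member and the acetyl(methyl)amino member. On each left-hand side stands a pyridine ring with an open azide chain on C7: C7 carries N3, N3 carries N9, and N9 carries the end nitrogen N6, with a plus charge drawn on N9 and a minus charge on N6. C7 is bonded to the ring nitrogen N8. On each right-hand side stand two fused rings: the six-membered ring shares an edge with a five-membered tetrazole ring made of N8, N6, N9, N3 and C7. The one new bond is N8-N6, and it closes that ring. No bond is gone; the two drawn charges on N9 and N6 are. The one group that is changed sits on the ring neighbour of N8 other than C7, a carbon next to N8, on both sides of each reaction. In the 3-furyl member it is the 3-furyl group, joined there through a carbon of the furan ring. In the acetyl(methyl)amino member it is the acetyl(methyl)amino group, joined there through its nitrogen.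

The structures of reactants and products were optimised once, at B3LYP-D3(BJ)/def2-SVP, and both levels use them; reaction energies are ranked with their signs, the more negative being the lower, and not ranked at 1.0 kcal/mol or less apart; only the level changes; the reaction energies stay electronic and in the gas phase; one definition serves both members: right-hand side less left-hand side, taken between the reactant and the product, each at its lowest located minimum.

At B3LYP/def2-SVP, 1.4 kcal/mol is computed as the reaction energy of the 3-furyl member, 7.6 kcal/mol as that of the acetyl(methyl)amino member: the 3-furyl member is lower in reaction energy by 6.2 kcal/mol.

The 3-furyl member's reaction energy at B3LYP-D3(BJ)/def2-SVP amounts to 0.0 kcal/mol, the acetyl(methyl)amino member's to 5.8 kcal/mol; the two differ by 5.8 kcal/mol, with the 3-furyl member the lower.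

The difference, the acetyl(methyl)amino member's reaction energy less the 3-furyl member's, is what a formal exchange would cost or give: the acetyl(methyl)amino member's reaction forwards together with the 3-furyl member's backwards.

On going from B3LYP/def2-SVP to B3LYP-D3(BJ)/def2-SVP the reaction energy of the 3-furyl member shifts by -1.4 kcal/mol, the one of the acetyl(methyl)amino member by -1.8 kcal/mol; with its sign, the difference is +6.2 kcal/mol before and +5.8 kcal/mol after the change, 0.4 kcal/mol apart.

In this class, where 447 pairs of 391 reactions are counted, by size, reaction energies shift by 0.7 kcal/mol in the median and differences change by 0.1 kcal/mol; eight in ten differences change by no more than 0.1 kcal/mol; 166 pairs can be ranked at B3LYP/def2-SVP, and at B3LYP-D3(BJ)/def2-SVP the ranking is unchanged in 159, reversed in none and lost, as too close, in 7; this pair was itself counted for the class.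

For one more pair from the class, take the difference as it stands at B3LYP/def2-SVP and use that value at B3LYP-D3(BJ)/def2-SVP: eight pairs out of ten stay within 0.1 kcal/mol; in 159 of the 166 ranked pairs the lower member stays the same; single reaction energies are shifted at least twice as much, 0.7 kcal/mol against 0.1 kcal/mol in the median; the accuracy of either level is not what these counts test.

For this pair the rule is off by 0.4 kcal/mol, a miss outside the 0.1 kcal/mol that covers eight pairs in ten; the ranking is the same both times: the 3-furyl member lies lower at B3LYP/def2-SVP and at B3LYP-D3(BJ)/def2-SVP.

How often such an estimate holds was counted on some computed cases of the class; for further cases it may hold less often.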